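The reactant side shows a five-membered ring of three carbons and two adjacent nitrogens, one nitrogen bearing a hydrogen, with an amino group on the carbon next to the other nitrogen. The whole step reads `Nc1n[nH:8][cH:9][cH:2]1>>NC1=N[NH+:8]=[C-:9][CH2:2]1`. A ring hydrogen passes from one ring carbon to the neighbouring one: C2-H9 forms and C9-H9 breaks.

Bond by bond, the Wiberg order (IAO basis, at B3LYP-D3(BJ)/def2-SVP) at the reactant end of the path, then at the transition state, then at the product end: C2-H9 0.00, 0.44, 0.92; C9-H9 0.95, 0.46, 0.01; C9-C2 1.52, 1.24, 1.05; N8-C9 1.29, 1.35, 1.68.

The migrating hydrogen H9 is drawn on C9 on the reactant side and on C2 on the product side, and in the calculation at the transition state the bonds that form or break have gone through about the same share of their change in bond order: 48% to 52%. Over the bonds that form or break (C2-H9 and C9-H9), and not over those that only change their order, the synchronicity at the transition state comes to 0.95; at 1 all of them would have gone through the same share of their change in bond order.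

The IAO charges on the named atoms, at B3LYP-D3(BJ)/def2-SVP, in e, again at the reactant end of the path, the transition state and the product end: H9 0.15, 0.24, 0.17; C9 -0.08, -0.29, -0.22; C2 -0.27, -0.24, -0.30; N8 -0.12, -0.12, -0.09.

C9 is the ring carbon next to the nitrogen that carries a hydrogen; on the product side it is drawn with a formal negative charge and with two neighbours only, N8 and C2. According to the computed charges, on the way to the transition state C9 has become more negative by 0.21 e: the largest such shift among the named atoms. Taken together, the named atoms bear more charge, whatever its sign, at the transition state than at either end of the path. Reactant end of the path, transition state, product end: in that order, the sum of the Wiberg orders of the changing bonds that end at one atom: C9 (C9-H9, C9-C2 and N8-C9): 3.76, 3.05, 2.74, the transition state's neither the lowest nor the highest of the three by as much as 0.10.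

For the passage of H9 between the two adjacent ring carbons, through a three-membered ring of C9, C2 and H9 at the transition state, the calculation gives a 65.1 kcal/mol barrier in electronic energy above the minimum at the reactant end of the path at ωB97M-V/def2-TZVP//B3LYP-D3(BJ)/def2-SVP in the gas phase.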